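Start with what sits on the reacting atoms. The three-atom partner is `C/[N+:7]([CH2-:6])=[CH:2]\C`: N7 stands in the middle and carries its own methyl group and the formal positive charge, C6 at one end is a bare methylene with the formal negative charge, and C2 at the other end carries one hydrogen and a methyl group. The other partner is `c1ccc(C[C:8]#[CH:3])nc1`, a terminal alkyne: C3 carries only a hydrogen, and C8 carries a methylene group that leads on to a pyridine ring. So each partner brings one substituted reacting carbon, C2 and C8, and one unsubstituted reacting carbon, C6 and C3.

Both ends of the three-atom unit have to find a carbon of the triple bond, and there are two ways to pair them. One way is `C/[N+:7]([CH2-:6])=[CH:2]\C.c1ccc(C[C:8]#[CH:3])nc1>>C[N:7]1[CH2:6][C:8](Cc2ccccn2)=[CH:3][C@@H:2]1C`: C2-C3 forms and C6-C8 forms, giving `C[C@H:2]1[CH:3]=[C:8](Cc2ccccn2)[CH2:6][N:7]1C`. In these notes this is the substituted carbon at unsubstituted carbon path: C2 goes onto the unsubstituted C3. The other way is `C/[N+:7]([CH2-:6])=[CH:2]\C.c1ccc(C[C:8]#[CH:3])nc1>>C[N:7]1[CH2:6][CH:3]=[C:8](Cc2ccccn2)[C@@H:2]1C`: C2-C8 forms and C6-C3 forms, giving `C[C@H:2]1[C:8](Cc2ccccn2)=[CH:3][CH2:6][N:7]1C`. This is the substituted carbon at substituted carbon path: C2 goes onto the substituted C8, and the two unsubstituted ends pair up. The drawings share a lot. Each product is a five-membered ring with N7 in it and one carbon-carbon double bond, with C3 and C8 as its two ends. C2-N7 drops to a single bond on both paths. The difference lies in the ring positions: C2 and C8 are neighbours in the product of the substituted carbon at substituted carbon path, and in the other product C3 stands between them.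

The forecaster reasoned that neither partner had a strong donor or acceptor at its reacting atoms. The forecaster reasoned that the substituted carbon at substituted carbon path would bring the methyl group and the pyridylmethyl group onto one forming bond. The crossed pairing should spread them over two forming bonds, with at most one group on each. It reasoned that C2 should be the slightly more nucleophilic end and that C3 should be the more electrophilic end of the triple bond, though this is probably mistaken, as the alkyl groups would usually give those roles to C6 and C8. The forecaster judged that both lines of thought pointed the same way. The forecaster expected that the substituted carbon at unsubstituted carbon path would have the lower barrier.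

Unless something else is named, barriers are counted from the separated molecules and given in electronic energy, in the gas phase, at ωB97M-V/def2-TZVP//B3LYP-D3(BJ)/def2-SVP. The blind forecast that the substituted carbon at unsubstituted carbon path would have the lower barrier does not hold: the barrier in electronic energy above the separated molecules at ωB97M-V/def2-TZVP//B3LYP-D3(BJ)/def2-SVP in the gas phase on the substituted carbon at substituted carbon path, -2.8 kcal/mol, and that on the substituted carbon at unsubstituted carbon path, -1.8 kcal/mol, are about the same. Put as a gap, the barrier in electronic energy above the separated molecules at ωB97M-V/def2-TZVP//B3LYP-D3(BJ)/def2-SVP in the gas phase of the substituted carbon at unsubstituted carbon path and that of the substituted carbon at substituted carbon path lie 0.9 kcal/mol apart, which counts as about the same. The substituted carbon at substituted carbon path and the substituted carbon at unsubstituted carbon path lie too close to name a winner.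

Now the saddle points themselves. Bond orders are Wiberg bond orders in the IAO basis and charges are IAO charges, at B3LYP-D3(BJ)/def2-SVP. On both paths the reacting atoms form a ring of five atoms at the transition state. The transition state is early in both paths. Bond by bond, C2-C3 stands at 16% of its change in bond order at the transition state of the substituted carbon at unsubstituted carbon path, and C6-C8 stands at 16% of its change in bond order. C6-C8 and C2-C3 are about equally far along at the transition state of the substituted carbon at unsubstituted carbon path. Turning to the other pairing, C2-C8 stands at 17% of its change in bond order at the transition state of the substituted carbon at substituted carbon path, and C6-C3 stands at 19% of its change in bond order. C6-C3 and C2-C8 are about equally far along at the transition state of the substituted carbon at substituted carbon path.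

Charges next, with the ends of the three-atom unit in one line. The two paths are about the same in the charge on C2 and the charge on C6, all at the transition state. The alkyne carbons get written down path by path, with C3 with a charge of -0.28 e at the transition state of the substituted carbon at unsubstituted carbon path and C8 with a charge of -0.06 e. Beside them stand C8 with a charge of -0.08 e at the transition state of the substituted carbon at substituted carbon path and C3 with a charge of -0.26 e.

For the two products, the reaction energy in electronic energy between the separate, relaxed molecules of the two sides at ωB97M-V/def2-TZVP//B3LYP-D3(BJ)/def2-SVP in the gas phase on the substituted carbon at substituted carbon path, -92.4 kcal/mol, and that on the substituted carbon at unsubstituted carbon path, -92.2 kcal/mol, are about the same. One further pair of barriers belongs in these notes, from the level used for the geometries. The barrier in electronic energy above the separated molecules at B3LYP-D3(BJ)/def2-SVP in the gas phase on the substituted carbon at unsubstituted carbon path, -4.1 kcal/mol, is higher than that on the substituted carbon at substituted carbon path, -5.3 kcal/mol.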